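The question is which bonds change in `COC[CH:8]=[CH2:7].CC(C)[C:6](=[O:10])[O:1][OH:5]>>COC[C@@H:8]1[CH2:7][O:5]1.CC(C)[C:6]([OH:10])=[O:1]`, how high the barrier stands and what the transition state looks like.

The forecaster thought that the peracid would hand its outer oxygen O5 to both alkene carbons, while H5 would migrate from O5 to O10 and O5-O1 would break. The forecaster reasoned that the ether oxygen of the methoxymethyl group on C8 would pull mildly by induction and leave the alkene slightly less nucleophilic. It reasoned that a terminal alkene would already belong to the slower class. The acyl group of the peracid should neither speed nor slow the oxygen transfer much. The forecaster argued that bringing two molecules together would add an entropy penalty to the barrier. The forecaster expected H5 to stay largely bound to O5 at the transition state. The O5-H5 bond should be stretched only modestly, and the forming H5-O10 contact should still be long. The O5-O1 bond should be well extended. The forecaster reasoned that long carbon-oxygen bonds and a proton that had hardly moved would stand beside a peroxide bond already substantially broken. The forecaster concluded that the transition state would be central.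

As drawn, from left to right, this step is an epoxidation of an alkene by a peracid (the Prilezhaev reaction).

Partner A is `[CH2:7]=[CH:8]COC`, which bears C7 and C8, and partner B is `CC(C)[C:6](=[O:10])[O:1][OH:5]`, which bears O1, H5, O5, C6 and O10. As drawn, O5 carries H5 and is bound to O1, while C6 bears O1 and the carbonyl oxygen O10. Three bonds form, C7-O5, C8-O5 and H5-O10, and two break, O5-H5 and O5-O1. C7-C8 drops to a single bond, C6-O10 drops to a single bond and O1-C6 rises to a double bond. The epoxide `COC[C@@H]1CO1` holds a ring of three atoms, and the other product is the acid `CC(C)C(=O)O`.

The saddle point on this path has a single imaginary frequency of 425i cm-1. The bond that the proton leaves opens the path with O5-H5 measuring 0.99 Å at the reactant end of the path and passes through O5-H5 measuring 1.02 Å at the transition state. The forecast of 1.00 Å for O5-H5 was 0.02 Å too short, which counts as a hit. The new bond to the proton closes the path with H5-O10 measuring 1.00 Å at the product end of the path and passes through H5-O10 measuring 1.60 Å at the transition state. The forecast of 1.70 Å for H5-O10 was 0.10 Å too long, which counts as a hit. The peroxide bond starts from O5-O1 measuring 1.43 Å at the reactant end of the path and stands next at O5-O1 measuring 1.85 Å at the transition state. Of the two contacts to the alkene carbons, C7-O5 at the transition state, 1.99 Å, is shorter than C8-O5, 2.13 Å.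

How high does the path climb? Unless something else is named, barriers are counted from the separated molecules and given in free energy (low modes after Grimme, 1 atm), in the gas phase, at ωB97X-D/def2-TZVP//B3LYP-D3(BJ)/def2-SVP. Split into its parts, the 2.7 kcal/mol of electronic energy to distort partner A, the 27.7 kcal/mol of electronic energy to distort partner B and the electronic interaction energy of -18.1 kcal/mol between them add up to the barrier of 12.3 kcal/mol in electronic energy above the separated molecules at B3LYP-D3(BJ)/def2-SVP in the gas phase. For the step as a whole, the calculation gives a reaction energy of -48.4 kcal/mol at ωB97X-D/def2-TZVP//B3LYP-D3(BJ)/def2-SVP in the gas phase, in free energy (low modes after Grimme, 1 atm), between the separate, relaxed molecules of the two sides. Set side by side, on the geometries optimised at B3LYP-D3(BJ)/def2-SVP, the saddle point's and those of the minima on both sides, the barrier in free energy (low modes after Grimme, 1 atm) above the separated molecules in the gas phase comes to 25.2 kcal/mol at B3LYP-D3(BJ)/def2-SVP, 22.9 kcal/mol at B3LYP-D3(BJ)/6-31G(d), 27.5 kcal/mol at B3LYP-D3(BJ)/def2-TZVP, 29.1 kcal/mol at PBE0-D3(BJ)/def2-SVP and 37.0 kcal/mol at ωB97X-D/def2-TZVP. The blind forecast of 25.0 kcal/mol for the barrier in free energy (low modes after Grimme, 1 atm) above the separated molecules at ωB97X-D/def2-TZVP//B3LYP-D3(BJ)/def2-SVP in the gas phase was 12.0 kcal/mol too low.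

What remains is the look of the transition state. By bond order is meant the Wiberg bond order in the IAO basis, by charge the IAO charge, at B3LYP-D3(BJ)/def2-SVP. Of the two frontier pairings, the gap from the HOMO of partner B to the LUMO of partner A at B3LYP-D3(BJ)/def2-SVP, 7.7 eV, is larger than the gap from the HOMO of partner A to the LUMO of partner B at B3LYP-D3(BJ)/def2-SVP, 6.7 eV. At the saddle point, partner A has given up 0.33 e of charge at the transition state, and partner B has taken up 0.33 e of charge at the transition state. Within the peracid, the path starts with -0.16 e on O1 at the reactant end of the path and arrives at -0.35 e on O1 at the transition state. Now the bonds one by one. O5-O1 has made 48% of its change in bond order, and C7-O5 has made 38% of its change in bond order. Likewise, C8-O5 has made 30% of its change in bond order. For the proton, H5-O10 has made 15% of its change in bond order, and O5-H5 has made 12% of its change in bond order. Over all of them, the several forming and breaking bonds have made 29% of their change in bond order on average. The blind forecast that the transition state would be central does not hold: the transition state is early.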